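Notes on one proton step, for later. What the forecaster had in front of it was the drawn step, `c1cccc(O[C@@:10](OC(C)(C)C)([O-:4])[NH2+:7][C@@H]([C@@H]2Oc3ccccc3OC2)CCOc2ccc(S(=O)(N)=O)cc2OC)c1.[c:9]1(=[O:1])cccc[nH:6]1>>[OH:4][C@:10]([NH:7][C@H](CCOc1c(OC)cc(S(N)(=O)=O)cc1)[C@H]1COc2ccccc2O1)(OC(C)(C)C)Oc1ccccc1.[c:9]1([OH:1])[n:6]cccc1`, with the list of bonds that change, the level, the medium and the question; it had no number from the calculation.

The step is a proton relay by way of 2-pyridone which converts a zwitterionic tetrahedral adduct into the neutral one.

Reading the drawing myself: in the substrate N7 bears H7 and a formal positive charge. Its neighbour C10 bears O4 with a formal negative charge, plus a phenoxy group and a tert-butoxy group. The pyridone is a six-membered ring. N6 bears H6 and its neighbour C9 bears O1. Two bonds form, O4-H6 and H7-O1, and two break, N7-H7 and N6-H6. In the products neither N7 nor O4 carries a formal charge. The drawing gives neither the height of the saddle point nor any length there.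

The forecaster reasoned that charge separation across a single carbon would be very costly. The forecaster judged H7 to be strongly acidic and O4 to be strongly basic. The forecaster argued that neutralising the charges should release a great deal of energy. That should put the transition state very early on the energy scale. The forecaster reasoned that zero-point energy should fall as two stiff bonds loosen, and that the free-energy barrier would shrink further on that account.

For the bonds, the forecaster expected one concerted but asynchronous transfer. The forecaster expected the basic O4 to pull H6 first. The forecaster pictured H6 close to O4 in the transition state. The ring should then become a stronger base and should draw H7 from N7. The N7-H7 bond should be stretched but largely intact, since O1 would become strongly basic only once H6 had largely left N6.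

Energies come with a convention: values are gas-phase free energy (1 atm, 298 K, low modes treated after Grimme), counted from the path's first minimum, if nothing else is said; at the reactant end the molecules lie together as a single complex. The source of both geometries and energies is OrbMol v2, which is a neural network potential.

The saddle point comes out at a barrier of 2.8 kcal/mol. The blind forecast of 3.0 kcal/mol for the barrier was 0.2 kcal/mol too high. For the step as a whole the computation yields a -1.1 kcal/mol reaction energy, between the path's two minima, the products lying together as one complex. At this level, and between those minima, the step releases less energy than the forecaster expected. The barrier belongs to a single initial conformer.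

Now the bonds to hydrogen, picture by picture. The reactant picture has N7-H7 measuring 1.04 Å at the start of the path and N6-H6 at 1.05 Å in the path's first minimum. The product picture has O4-H6 of length 0.99 Å in the path's last minimum and H7-O1 at 1.00 Å in the path's last minimum.

Next, the saddle point itself. GFN2-xTB provided the Wiberg bond orders. The two bonds that form show a bond order of 0.52 for O4-H6 at the saddle and a bond order of 0.21 for H7-O1. The two bonds that break show a bond order of 0.67 for N7-H7 and a bond order of 0.34 for N6-H6. The carbon-oxygen bonds show a bond order of 1.12 for C10-O4 and a bond order of 1.36 for O1-C9.

Now the lengths in that same picture. H7-O1 in the transition structure, 1.46 Å, is longer than O4-H6, 1.14 Å. As for the new bond to O4, the blind guess of 1.20 Å for O4-H6 in the transition state came out 0.06 Å too long. On the nitrogen side, N6-H6 at the transition state, 1.37 Å, is longer than N7-H7, 1.11 Å. The blind forecast of 1.17 Å for N7-H7 at the saddle point proved 0.06 Å too long. The potential approximates ωB97M-V with def2-TZVPD. The energy of the saddle point was lowered by three tenths of a kcal/mol, to agree with DFT on steps of this kind.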